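Student: What happens to the bonds in `N#C[C:5]#[N+:3][O-:4].COC[C:7](C(C)(C)C)=[S:9]>>COC[C@:7]1(C(C)(C)C)[O:4][N:3]=[C:5](C#N)[S:9]1`?

Tutor: Start with what the drawing demands. C5-S9 forms and O4-C7 forms. S9-C7 drops to a single bond, and C5-N3 is drawn triple on the left and double on the right. N3-O4 is drawn single on both sides. No bond has to break as drawn. On the left, N3 carries a formal positive charge and O4 a formal negative one, and the product shows neither charge.

As drawn, from left to right, this step is a 1,3-dipolar cycloaddition of a nitrile oxide to a thiocarbonyl group.

Partner A is `N#C[C:5]#[N+:3][O-:4]`, which bears N3, O4 and C5, and partner B is `COC[C:7](=[S:9])C(C)(C)C`, which bears C7 and S9. Now look at what sits on the reacting atoms. C5 carries the cyano group, while C7 carries a tert-butyl group and a methoxymethyl group. The product holds a ring of five atoms.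

That leaves some open questions. Do both new bonds arise in one passage, or does an intermediate lie between? The path has a single stage. At the transition state the reacting atoms form a ring of five atoms.

How far apart are the new partners at that point? The two contacts measure 2.46 Å for C5-S9 and 2.42 Å for O4-C7 at the transition state. Set beside these stand a C5-S9 distance of 1.77 Å at the product end of the path and an O4-C7 distance of 1.46 Å.

How much bonding exists at those distances? By bond order is meant the Wiberg bond order in the IAO basis, by charge the IAO charge, at B3LYP-D3(BJ)/def2-SVP. The calculation finds C5-S9 with a bond order of 0.26 at the transition state and O4-C7 with a bond order of 0.18. The other bonds in the ring show C5-N3 with a bond order of 2.04, S9-C7 with a bond order of 1.60 and N3-O4 with a bond order of 1.46.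

Where does this point lie between reactants and product? The two forming bonds have made 22% of their change in bond order on average, and the saddle point is early.

Which partner gives electrons on the way there? Partner B has given up 0.04 e of charge at the transition state, and partner A has taken up 0.04 e of charge at the transition state. The frontier orbitals offer a second view of the same question: the gap from the HOMO of partner B to the LUMO of partner A at B3LYP-D3(BJ)/def2-SVP, 3.6 eV, is smaller than the gap from the HOMO of partner A to the LUMO of partner B at B3LYP-D3(BJ)/def2-SVP, 6.3 eV.

Now you can ask how high the climb is. Energies are given in electronic energy at ωB97M-V/def2-TZVP//B3LYP-D3(BJ)/def2-SVP in the gas phase and a barrier is counted from the separated molecules, unless something else is named. The step faces a barrier that comes to 4.3 kcal/mol above the separated molecules, in electronic energy at ωB97M-V/def2-TZVP//B3LYP-D3(BJ)/def2-SVP in the gas phase.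

And where does the step end? The calculation arrives at a -49.8 kcal/mol reaction energy between the separate, relaxed molecules of the two sides, in electronic energy at ωB97M-V/def2-TZVP//B3LYP-D3(BJ)/def2-SVP in the gas phase.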